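`O=[C:7]=[CH:8]Cl.O=[C:6]=[CH:5]Cl`

Take a look at the four reactions, and start with what sits on the reacting carbons. Every member has the same second partner, `O=C=CCl`, with a chlorine on C5 and the carbonyl carbon C6 beside it. The first partner has its carbonyl carbon C7 next to C8, and C8 carries the group that varies: a chlorine in `O=C=CCl`, a methyl group in `C[CH:8]=[C:7]=O`, an ethyl group in `CCC=C=O` and a tert-butyl group in `CC(C)(C)C=C=O`.

Which bonds change? In every member C8-C6 forms and C7-C5 forms, while C8-C7 drops to a single bond and C5-C6 drops to a single bond. Here is the tert-butyl case in full: `CC(C)(C)[CH:8]=[C:7]=O.O=[C:6]=[CH:5]Cl>>CC(C)(C)[C@H:8]1[C:7](=O)[C@H:5](Cl)[C:6]1=O`. Each product is a four-membered carbon ring with two carbonyl groups. The varied group sits directly on C8, one end of the C8-C6 bond. You can sort the members by the atom attached there: chlorine in one member, carbon in the other three.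

What would you forecast from these drawings? The forecaster reasoned that a chlorine on C8 would pull electron density from its ketene and make C7 a better electrophile for C5. The forecaster expected that the chloro member would have the lowest barrier, with both partners activated and neither taking up much room. The forecaster argued that alkyl groups would push density into their ketene and make C7 a poorer electrophile. Methyl should come next among the four. Ethyl should sit slightly above methyl. Tert-butyl should have the highest barrier by a clear margin, because its three methyl groups would press on the forming C8-C6 bond.

Now to the numbers, with one convention: the level is ωB97M-V/def2-TZVP//B3LYP-D3(BJ)/def2-SVP in the gas phase and the energies are given in electronic energy, unless something else is named; a barrier is counted from the separated molecules. The blind forecast that the barriers would rise in the order the chloro member, the methyl member, the ethyl member and the tert-butyl member does not hold: in rising order of the barrier in electronic energy above the separated molecules at ωB97M-V/def2-TZVP//B3LYP-D3(BJ)/def2-SVP in the gas phase: the tert-butyl member, 10.4 kcal/mol, and the ethyl member, 10.8 kcal/mol, and the methyl member, 11.4 kcal/mol, about the same; the chloro member, 15.5 kcal/mol. The calculation puts the spread at a range of 5.1 kcal/mol between the lowest and the highest value of the barrier in electronic energy above the separated molecules at ωB97M-V/def2-TZVP//B3LYP-D3(BJ)/def2-SVP in the gas phase in the series. Repeat the count with the method used for the geometries and you get a range of 4.9 kcal/mol between the lowest and the highest value of the barrier in electronic energy above the separated molecules at B3LYP-D3(BJ)/def2-SVP in the gas phase in the series.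

What about the reaction energy? Chlorine on C8 comes with a reaction energy for the chloro member of -32.5 kcal/mol in electronic energy between the separate, relaxed molecules of the two sides at ωB97M-V/def2-TZVP//B3LYP-D3(BJ)/def2-SVP in the gas phase. Methyl on C8 comes with a reaction energy for the methyl member of -31.4 kcal/mol in electronic energy between the separate, relaxed molecules of the two sides at ωB97M-V/def2-TZVP//B3LYP-D3(BJ)/def2-SVP in the gas phase. For ethyl, the calculation has a reaction energy for the ethyl member of -32.0 kcal/mol in electronic energy between the separate, relaxed molecules of the two sides at ωB97M-V/def2-TZVP//B3LYP-D3(BJ)/def2-SVP in the gas phase. And tert-butyl gives a reaction energy for the tert-butyl member of -32.9 kcal/mol in electronic energy between the separate, relaxed molecules of the two sides at ωB97M-V/def2-TZVP//B3LYP-D3(BJ)/def2-SVP in the gas phase.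

Now to the bonds, with a definition: by bond order is meant the Wiberg bond order in the IAO basis, by charge the IAO charge, at B3LYP-D3(BJ)/def2-SVP. How far has C8-C6 come at the transition state? In rising order of the share of its change in bond order that C8-C6 has made at the transition state: the chloro member, 60%; the methyl member, 69%, and the ethyl member, 70%, and the tert-butyl member, 73%, about the same. And the partner bond, C7-C5? C7-C5 has covered 11% of the way to its product bond order at the transition state of the chloro member, and C7-C5 has covered 13% of the way to its product bond order at the transition state of the methyl member. C7-C5 has covered 13% of the way to its product bond order at the transition state of the ethyl member, and C7-C5 has covered 11% of the way to its product bond order at the transition state of the tert-butyl member. Where does each saddle point sit on its path? The transition state of the chloro member is early. For the alkyl members, the transition state of the methyl member is central, the transition state of the ethyl member is central, and the transition state of the tert-butyl member is central.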